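`CC[C:2]#[N+:4][O-:8].O=C/[CH:9]=[CH:7]/C(F)(F)F`

Which molecules stand on each side of this step, and which bonds between its labelled atoms are new or change? An ethyl group sits on C2 of the nitrile oxide `CC[C:2]#[N+:4][O-:8]`, where C2 is triple-bonded to N4, while an aldehyde group sits on C9 and a trifluoromethyl group on C7 of the alkene `O=C/[CH:9]=[CH:7]/C(F)(F)F`, and these two groups stand trans across C7-C9. The product is `CC[C:2]1=[N:4][O:8][C@H:9](C=O)[C@H:7]1C(F)(F)F`. As drawn, from left to right, this step is a 1,3-dipolar cycloaddition of a nitrile oxide to an alkene. On the left, N4 carries a formal positive charge and O8 a formal negative charge, and the alkene has one hydrogen on each of C7 and C9. The right side is one neutral molecule holding a ring of five atoms: C2, N4, O8, C9 and C7. C2-C7 is a new bond, and O8-C9 is a new bond. C7-C9 drops to a single bond. C2-N4, triple on the left, stands double on the right. Each of C7 and C9 is a stereocentre in the product as drawn. By reaction energy is meant the difference between the separate, relaxed molecules of the two sides; the comparison is of electronic energies in the gas phase; only the level of the energy changes: the geometries are those of B3LYP-D3(BJ)/def2-SVP. At B3LYP/def2-SVP this step's reaction energy is -35.0 kcal/mol; at B3LYP-D3(BJ)/def2-SVP it is -42.8 kcal/mol, a shift of -7.8 kcal/mol. Within the class, over 1,539 counted steps, shifts run from -8.8 kcal/mol to -5.9 kcal/mol in eight cases of ten, with a median of -7.3 kcal/mol; this step is among those counted and lies inside that span. With a further step of this class in hand, take 7.3 kcal/mol off the value at B3LYP/def2-SVP, and the result estimates its reaction energy at B3LYP-D3(BJ)/def2-SVP, allowing 1.5 kcal/mol, as far as that span reaches from the median; it is the shift's spread that the margin measures: how near either level comes to the true value is another matter. Applied to this step, the rule turns -35.0 kcal/mol into -42.3 kcal/mol (less 7.3 kcal/mol), against -42.8 kcal/mol at B3LYP-D3(BJ)/def2-SVP; the difference, 0.5 kcal/mol, is inside the margin.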